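Notes to self on the amidine plus methylcyclopropene step. On seeing the structures, the forecaster thought of a four-centre exchange, and it reasoned that an exchange of this kind would be electronically unfavourable. The forecaster argued that the opening of the ring double bond should pull the other way. Weighing the two, the forecaster concluded that the barrier would come out where its last line put it.

The structures, read for myself. The reactants are `[H]/N=[C:6](\C)[NH2:1]` and `C[C:9]1=[CH:4]C1`, and the product is `[H]/N=[C:6](\C)[CH:4]1C[C:9]1(C)[NH2:1]`. C6 carries the imine nitrogen, a methyl group and the amino nitrogen N1. In the three-membered ring, C9 carries the methyl group and C4 carries a hydrogen. Between reactants and product, C4-C6 forms, C9-N1 forms and C6-N1 breaks. C9-C4 is drawn double in the reactant, and it drops to a single bond in the product. The four reacting atoms C4, C6, N1 and C9 make up a ring of four at the saddle point.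

Back to the forecast, on the geometry. The forecaster pictured C6 as the electrophilic end of the amidine and N1 as the nucleophilic end. It reasoned that the methyl group would let C9 carry positive charge, so that C6 should attack C4. The forecaster expected C4-C6 to be moderately advanced at the saddle point. The forecaster expected C6-N1 to be noticeably stretched there but short of broken. From these two readings the forecaster judged that the transition state would be central.

The RGD1 data set gives the saddle point and the energies: electronic energies at B3LYP-D3/TZVP in the gas phase, each side as the set optimised it, each molecule on its own. Ours, on the set's geometries, are the bond orders (Wiberg, IAO basis) and the IAO charges, at B3LYP-D3(BJ)/def2-SVP. The set assigned the saddle point to this reaction with a trained classifier, and it reports no path followed from it at a DFT level.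

Geometry of the four-membered ring next. The calculation gives 2.56 Å for C4-C6 and 1.69 Å for C9-N1 and 1.48 Å for C6-N1 at the transition state. In bond orders, the new carbon-carbon contact shows a bond order of 0.11 for C4-C6, and the new carbon-nitrogen contact shows a bond order of 0.64 for C9-N1. The old amidine bond keeps a bond order of 0.91 for C6-N1, and the ring bond has a bond order of 1.16 for C9-C4. As shares of the change: C4-C6 has made 11% of its change in bond order, and C9-N1 has made 63% of its change in bond order. For the breaking bond, C6-N1 has made 22% of its change in bond order. On the two forming bonds: C9-N1 is further along than C4-C6 at the transition state. Averaged, the three forming and breaking bonds have made 32% of their change in bond order on average at the transition state. The calculation also gives a synchronicity of 0.52 at the transition state.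

Charges at the two carbon atoms that are to be joined: the calculation gives C6 with a charge of 0.30 e at the transition state and C4 with a charge of -0.52 e. On the other side of the ring it gives N1 with a charge of -0.28 e and C9 with a charge of 0.12 e.

Now the energies. The calculation gives a barrier above the separate reactants that comes to 41.9 kcal/mol. For the whole step it gives a reaction energy that comes to -37.8 kcal/mol. The way back has a reverse barrier above the product that comes to 79.8 kcal/mol.

Item by item against the forecast. On the barrier: the blind forecast of 38.0 kcal/mol for the barrier lies 3.9 kcal/mol under the calculated value. On the forming carbon-carbon bond: the blind forecast of 2.05 Å for C4-C6 at the transition state is 0.51 Å shorter than the calculated value. On the breaking bond: the forecast of 1.75 Å for C6-N1 is 0.27 Å longer than the calculated value. On the position of the saddle point: the blind forecast that the transition state would be central does not hold: the transition state is early.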